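The diene `CC[C:1]1=[CH:7][CH:6]=[CH:5]C1` is a ring of five carbons with an ethyl group on C1. C1 is joined by a double bond to C7, and C6 is joined by a double bond to C5. C5 carries a hydrogen, and a ring methylene links it back to C1. The dienophile `[CH2:4]=[C:3](F)C=O` has a formyl group and a fluorine on C3, and its other end, C4, is a bare methylene.

Which new bonds can these two make? Two bonds form, from C1 and C5 to C3 and C4, and there are two ways to pair them. In the ortho paths C1-C3 and C5-C4 form, as in the endo ortho path, `CC[C:1]1=[CH:7][CH:6]=[CH:5]C1.O=C[C:3](F)=[CH2:4]>>CC[C@@:1]12C[C@@H:5]([CH:6]=[CH:7]1)[CH2:4][C@@:3]2(F)C=O`. In the meta paths C1-C4 and C5-C3 form, as in the exo meta path, `CC[C:1]1=[CH:7][CH:6]=[CH:5]C1.O=C[C:3](F)=[CH2:4]>>CC[C@:1]12C[C@H:5]([CH:6]=[CH:7]1)[C@@:3](F)(C=O)[CH2:4]2`. Each pairing goes by two names, endo and exo, and this gives four paths from the same starting structures. In each transition state the formyl group is s-cis to the C3-C4 double bond, and the reacting atoms form a ring of six atoms. In every path C7-C6 rises to a double bond. C1-C7 drops to a single bond, C6-C5 drops to a single bond, and C3-C4 drops to a single bond.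

Which pairing should have the lower barriers? The forecaster reasoned that electronics would nudge the pairing toward ortho. The forecaster argued that a new C1-C3 bond would be costly because it would join two carbons that would both become quaternary. It reasoned that the meta pairing would spread the substitution over the two new bonds. The forecaster expected that both meta paths would lie below both ortho paths. The forecaster judged that the formyl group would gain little from being endo. The forecaster expected that the exo path would lie below the endo path within each pairing.

Unless something else is named, an energy here is an electronic energy at ωB97M-V/def2-TZVP on geometries from B3LYP-D3(BJ)/def2-SVP in the gas phase, and a barrier is counted from the separated molecules. The blind forecast that the barriers would rise in the order the exo meta path, the endo meta path, the exo ortho path and the endo ortho path does not hold: in rising order of the barrier in electronic energy above the separated molecules at ωB97M-V/def2-TZVP//B3LYP-D3(BJ)/def2-SVP in the gas phase: the exo ortho path, 11.1 kcal/mol, and the exo meta path, 11.4 kcal/mol, and the endo ortho path, 11.5 kcal/mol, about the same; the endo meta path, 12.8 kcal/mol.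

How do the two exo paths stand to each other? The barrier in electronic energy above the separated molecules at ωB97M-V/def2-TZVP//B3LYP-D3(BJ)/def2-SVP in the gas phase of the exo ortho path and that of the exo meta path lie 0.3 kcal/mol apart, which counts as about the same. The exo ortho path and the exo meta path lie too close to name a winner.

And the two endo paths? The barrier in electronic energy above the separated molecules at ωB97M-V/def2-TZVP//B3LYP-D3(BJ)/def2-SVP in the gas phase of the exo ortho path and that of the endo ortho path lie 0.4 kcal/mol apart, which counts as about the same. The barrier in electronic energy above the separated molecules at ωB97M-V/def2-TZVP//B3LYP-D3(BJ)/def2-SVP in the gas phase of the endo meta path lies 1.7 kcal/mol above that of the exo ortho path. The whole series spans a range of 1.7 kcal/mol between the lowest and the highest value of the barrier in electronic energy above the separated molecules at ωB97M-V/def2-TZVP//B3LYP-D3(BJ)/def2-SVP in the gas phase in the series.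

Now the transition states themselves. The charges are IAO charges and the bond orders are of Wiberg's kind, in the IAO basis, at B3LYP-D3(BJ)/def2-SVP. The transition state is early in all four paths.

How far has each new bond come? In each pairing, one new bond reaches C4 and the other reaches C3. Start with the meta pairing, where C1-C4 and C5-C3 are the new bonds. C1-C4 stands at 49% of its change in bond order at the transition state of the exo meta path, and C5-C3 stands at 24% of its change in bond order. At the transition state of the exo meta path, C5-C3 is less advanced than C1-C4. C1-C4 stands at 49% of its change in bond order at the transition state of the endo meta path, and C5-C3 stands at 25% of its change in bond order. At the transition state of the endo meta path, C5-C3 is less advanced than C1-C4.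

Turn now to the ortho pairing, where C1-C3 and C5-C4 are the new bonds. C5-C4 stands at 50% of its change in bond order at the transition state of the endo ortho path, and C1-C3 stands at 18% of its change in bond order. C5-C4 is further along than C1-C3 at the transition state of the endo ortho path. C5-C4 stands at 50% of its change in bond order at the transition state of the exo ortho path, and C1-C3 stands at 17% of its change in bond order. At the transition state of the exo ortho path, C5-C4 is further along than C1-C3.

What charges do the two dienophile carbons carry? The calculation has a charge of 0.21 e on C3 at the transition state of the exo meta path beside a charge of -0.28 e on C4. Next comes a charge of 0.21 e on C3 at the transition state of the endo meta path beside a charge of -0.29 e on C4. Then there is a charge of 0.19 e on C3 at the transition state of the endo ortho path beside a charge of -0.27 e on C4. The set is complete with a charge of 0.20 e on C3 at the transition state of the exo ortho path beside a charge of -0.27 e on C4.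

And the two diene ends? Here the optimised structures have a charge of 0.06 e on C1 at the transition state of the exo meta path beside a charge of -0.12 e on C5. For comparison there is a charge of 0.05 e on C1 at the transition state of the exo ortho path beside a charge of -0.10 e on C5.

Now the products. In rising order of the reaction energy in electronic energy between the separate, relaxed molecules of the two sides at ωB97M-V/def2-TZVP//B3LYP-D3(BJ)/def2-SVP in the gas phase: the exo meta path, -32.5 kcal/mol, and the exo ortho path, -32.0 kcal/mol, and the endo meta path, -31.9 kcal/mol, and the endo ortho path, -31.9 kcal/mol, about the same.

One question remains: how far do the barriers hang on the method? The computed values are a barrier of 4.8 kcal/mol in electronic energy above the separated molecules at B3LYP-D3(BJ)/def2-SVP in the gas phase on the exo meta path. Beside it stands a barrier of 3.8 kcal/mol in electronic energy above the separated molecules at B3LYP-D3(BJ)/def2-SVP in the gas phase on the endo ortho path. Next comes a barrier of 3.1 kcal/mol in electronic energy above the separated molecules at B3LYP-D3(BJ)/def2-SVP in the gas phase on the exo ortho path. There is also a barrier of 6.4 kcal/mol in electronic energy above the separated molecules at B3LYP-D3(BJ)/def2-SVP in the gas phase on the endo meta path.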